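I start with what is drawn. The first partner is `NCO`, with labels `N[CH2:6][OH:1]`. C6 carries an amino group, the hydrogen H6 and the hydroxyl oxygen O1. O1 carries H1. The second partner is `O=NOO`, with labels `O=[N:5][O:4]O`. N5 has a doubly bonded oxygen on one side and O4 on the other. O4 is tied to a further hydroxyl oxygen, so a peroxide unit hangs on the nitrogen.

Now the products: `N[CH:6]=[O:1]`, `O[OH:4]` and `[NH:5]=O`. I read the bonds off the labels. H6-N5 forms. H1-O4 forms. C6-H6 breaks. O1-H1 breaks. O4-N5 breaks. C6-O1 rises to a double bond. I trace the reacting atoms round: C6, H6, N5, O4, H1, O1 and back to C6. The reacting atoms form a ring of six at the transition state.

What would one expect from the structures alone? The forecaster reasoned that the shift of H6 from carbon to nitrogen would be the costly part. It reasoned that the amino group on C6 would ease that departure, and that the weak link between O4 and N5 and the arriving proton would help as well. The forecaster thought that O4-N5 should lengthen ahead of any serious disturbance of C6-H6, since the nitrogen would have to open a site for the incoming hydrogen. It expected the proton reaching O4 to loosen that bond at the outset. The forecaster judged that the reaction would be exothermic, yet it expected the transfer of H6 to rule the saddle, so the transition state should be central. The forecaster pictured two stages through one transition state, in which proton motion and loosening of the peroxide-nitrogen link would come first and the transfer of H6 would finish the job.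

Now I walk the path. I fix my terms: the bond orders are of Wiberg's kind, in the IAO basis and the charges are IAO charges. For the energies, barriers are counted from the complex of the two partners; unless something else is named they are given in electronic energy, in the gas phase, at B3LYP-D3(BJ)/def2-SVP.

I stop at a point on the reactant side and look at all five bonds that form or break. 26% into the stretch of the path in which the bonds change, the electronic energy at B3LYP-D3(BJ)/def2-SVP in the gas phase stands at 5.4 kcal/mol above the complex of the two partners; H6-N5 is 1.78 Å long (bond order 0.11), H1-O4 is 1.78 Å long (0.09), C6-H6 is 1.15 Å long (0.81), O1-H1 is 0.98 Å long (0.78), O4-N5 is 1.70 Å long (0.69).

Where is the top? The transition state comes at 60% of the stretch of the path in which the bonds change. On its position, the blind forecast that the transition state would be central holds: judged by how far the bond changes have come, the transition state is central.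

How high is it? For the path's own level the calculation gives a 13.6 kcal/mol barrier in electronic energy above the complex of the two partners at B3LYP-D3(BJ)/def2-SVP in the gas phase. A second level on the same geometry yields a 31.7 kcal/mol barrier in electronic energy above the complex of the two partners at ωB97M-V/def2-TZVP//B3LYP-D3(BJ)/def2-SVP in the gas phase. The blind forecast of 27.0 kcal/mol for the barrier in electronic energy above the complex of the two partners at B3LYP-D3(BJ)/def2-SVP in the gas phase was 13.4 kcal/mol too high.

Next the sequence. I take the proton relay: along the path O1-H1 and H1-O4 change together. For the other pair, the peroxide-nitrogen link against the carbon's hydrogen, the blind forecast that O4-N5 would change before C6-H6 along the path gets no firm call: the numbers at the reactant-side point lean for it and put O4-N5 ahead there, but that bond does not lead by a wide enough margin on every measure. And as to the shape of the whole path, the forecast that the path would run in two stages does not hold: along the path the bonds change in one stage.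

I finish at the product end and look at the same five bonds again. 99% into the stretch of the path in which the bonds change, the electronic energy at B3LYP-D3(BJ)/def2-SVP in the gas phase stands at 10.3 kcal/mol below the complex of the two partners; H6-N5 is 1.07 Å long (bond order 0.86), H1-O4 is 1.00 Å long (0.70), C6-H6 is 2.06 Å long (0.03), O1-H1 is 1.56 Å long (0.16), O4-N5 is 2.16 Å long (0.15).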